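The bonds to be made and broken in this step are read from the reaction as drawn: `CC[C:8](=[O:6])[CH:1]=[C:3]=[O:7].CO[C:5]#[CH:2]>>CC[c:8]1[o:6][cH:2][c:5](OC)[c:3](=[O:7])[cH:1]1`. The step drawn here, read from left to right, is a [4+2] cycloaddition of an alpha-oxoketene with an alkyne to a 4H-pyran-4-one. Two bonds form, O6-C2 and C3-C5, and no bond breaks; the other changes are changes of bond order. The alpha-oxoketene `CC[C:8](=[O:6])[CH:1]=[C:3]=[O:7]` is an open chain that runs from the ketone carbon C8 through C1 to the ketene carbon C3. C8 bears an ethyl group and is joined to the carbonyl oxygen O6 by a double bond. C1 bears one hydrogen, with a single bond to C8 and a double bond to C3. C3 carries a second double bond, to O7, and this completes the cumulated ketene unit. The alkyne `CO[C:5]#[CH:2]` has a triple bond between C2 and C5. C5 bears a methoxy group through its oxygen, and the terminal carbon C2 bears one hydrogen. The atoms O6, C8, C1 and C3 make up the four-atom component of the cycloaddition, and C2 and C5 make up the two-atom component. The pairing as drawn joins O6 to C2, the alkyne carbon with the hydrogen, and C3 to C5, the alkyne carbon with the methoxy group. O6-C8 drops to a single bond, C8-C1 rises to a double bond, C1-C3 drops to a single bond, and C2-C5 drops to a double bond. The product `CC[c:8]1[cH:1][c:3](=[O:7])[c:5](OC)[cH:2][o:6]1` holds a new six-membered ring with O6 as its ring oxygen and O7 as a carbonyl oxygen on C3; the methoxy group stands on C5 and the ethyl group on C8. B3LYP-D3(BJ)/def2-SVP, gas phase, for energies, geometries and harmonic frequencies alike; in this class two molecules meet at the saddle point, and both barriers count from the separated molecules. Zero-point energy is what a molecule's vibrations keep at absolute zero; a barrier takes in its change from starting point to saddle point. 17.8 kcal/mol in electronic energy, 18.8 kcal/mol with zero-point energy: a correction of +1.0 kcal/mol. Four in five of 239 counted reactions of the class show a correction from +0.7 kcal/mol to +1.3 kcal/mol, median +1.0 kcal/mol. A margin of 0.3 kcal/mol around the electronic barrier plus 1.0 kcal/mol took in at least four in five of these reactions: keep it for a further reaction. Here: 18.8 kcal/mol by the sum, 18.8 kcal/mol by the calculation: 0.0 kcal/mol apart, inside the margin. This step's electronic barrier is better taken from ωB97M-V/def2-TZVP, which on the same geometries gives 26.3 kcal/mol.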